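The forecaster thought at once of one atom: the carbonyl carbon that sat between the ring oxygen and a second carbonyl carbon. What has to be known before anything else is the drawn step itself: `F[C:2]1=[C:10](Cl)[C:5](=[O:9])[C:6](=[O:7])[O:4]1>>[O+:7]#[C-:6].F[C:2](=[O:4])[C:10](Cl)=[C:5]=[O:9]`. The step drawn here, read from left to right, is a loss of carbon monoxide from a furan-2,3-dione to an alpha-oxoketene.

What can be read from the drawing alone? The reactant is a five-membered ring of C2, C10, C5, C6 and O4. Fluorine stands on C2 and chlorine on C10, while C5 carries O9 and C6 carries O7. C6 leaves the ring with O7 as carbon monoxide. That takes two breaking bonds, O4-C6 and C6-C5. In the open fragment O4-C2 rises to a double bond, C5-C10 rises to a double bond and C10-C2 drops to a single bond.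

What could somebody who has only these structures say about the two breaking bonds? The forecaster reasoned that C6-C5 joined two carbonyl carbons and was a weak single bond, so it should stretch the further of the two. The forecaster argued that O4-C6 was an ester-type bond with partial double-bond character from the lone pairs of oxygen, and that it should stretch only moderately. The forecaster argued that the very stable triple bond in carbon monoxide and the carbonyl functions of the product should leave the electronic reaction energy only mildly uphill. It concluded that the transition state should lie roughly midway. The forecaster assumed that the loss of carbon monoxide from such a ring should need moderate heating, and it judged the barrier from that picture.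

Now the calculation, and a sceptic's first demand: is the structure a genuine saddle point at all? The optimised structure has a single imaginary frequency of 262i cm-1.

How far does the first of the two bonds open? The ring begins with an O4-C6 distance of 1.42 Å at the reactant end of the path, and the optimised saddle structure has an O4-C6 distance of 2.22 Å at the transition state. The forecast of 1.60 Å for O4-C6 is 0.62 Å shorter than the calculated value.

And the other one? The path starts from a C6-C5 distance of 1.56 Å at the reactant end of the path and reaches a C6-C5 distance of 1.96 Å at the transition state. The forecast of 2.05 Å for C6-C5 is 0.09 Å longer than the calculated value and counts as a hit. But the guess that C6-C5 would stretch the further of the two does not hold: O4-C6 stretches further.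

Distances leave open how much of each bond is gone, and that question needs a measure of its own. By bond order is meant the Wiberg bond order in the IAO basis, by charge the IAO charge, at B3LYP-D3(BJ)/def2-SVP. The calculation finds O4-C6 with a bond order of 0.16 at the transition state and C6-C5 with a bond order of 0.43. O4-C6 has made 84% of its change in bond order, and C6-C5 has made 50% of its change in bond order. The two breaking bonds have made 67% of their change in bond order on average, and the structure has a synchronicity of 0.75 at the transition state. The blind forecast that the transition state would be central does not hold: the transition state is late.

How does the sequence run? Along the path the bonds change in one stage, and along the path O4-C6 changes before C6-C5. At the transition state, C6-C5 is less advanced than O4-C6.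

What does the motion across the saddle consist of? C6-C5 makes up 82% of the stretching of the two breaking bonds in the imaginary mode, and O4-C6 makes up 18% of the stretching of the two breaking bonds in the imaginary mode.

What of the bonds that must tighten in the two fragments? The same structure shows O4-C2 with a bond order of 1.67 at the transition state, C5-C10 with a bond order of 1.40 and C6-O7 with a bond order of 2.45. Beside them stand C5-O9 with a bond order of 1.92 and C10-C2 with a bond order of 1.14.

Where does the charge sit on the atoms of the breaking bonds? O4 shows -0.31 e on O4 at the reactant end of the path and -0.41 e on O4 at the transition state. C6 has 0.47 e on C6 at the reactant end of the path and 0.33 e on C6 at the transition state. C5 has 0.30 e on C5 at the reactant end of the path and 0.40 e on C5 at the transition state.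

That leaves the energy, and a height means nothing until its reference is named. Barriers are counted from the minimum at the reactant end of the path; unless something else is named they are given in electronic energy, in the gas phase, at ωB97M-V/def2-TZVP//B3LYP-D3(BJ)/def2-SVP. For the balance of the whole step the calculation gives a 1.2 kcal/mol reaction energy in electronic energy between the minima at the two ends of the path at ωB97M-V/def2-TZVP//B3LYP-D3(BJ)/def2-SVP in the gas phase. How high is the pass itself? The climb comes out as a barrier in electronic energy above the minimum at the reactant end of the path at ωB97M-V/def2-TZVP//B3LYP-D3(BJ)/def2-SVP in the gas phase that comes to 16.4 kcal/mol. The blind forecast of 32.0 kcal/mol for the barrier in electronic energy above the minimum at the reactant end of the path at ωB97M-V/def2-TZVP//B3LYP-D3(BJ)/def2-SVP in the gas phase lies 15.6 kcal/mol over the calculated value.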